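`C=[C:1](C)[O:4][NH:7][N:2]=[O:5]`

On the drawing, the reacting carbon C1 carries a methyl group and a methylene end joined to it by a double bond, and its third neighbour is O4, in the step `C=[C:1](C)[O:4][NH:7][N:2]=[O:5]>>C=[C:1](C)[N+:2](=[O:5])[NH:7][O-:4]`. Sorted by what happens to the bonds, this step stands with steps that start from one molecule, from two public data sets, recomputed at one level, in which likewise a carbon-nitrogen bond forms and a carbon-oxygen bond breaks. Of a structure only the changing bonds, and which of them have an atom in common, decide on membership; 10 non-hydrogen atoms is the largest member's size. The reactant is a single open chain of heteroatoms on that alkene carbon. C1 is bonded to O4, O4 to N7, which carries one hydrogen, and N7 to N2, the nitrogen of a nitroso group with its double bond to O5. Every atom of the reactant is drawn without a formal charge. O4 has two neighbours, C1 and N7, and N2 has two, N7 and O5. C1 and N2 are linked only through O4 and N7. Between these structures C1-N2 forms and C1-O4 breaks, the two changes at the same carbon. The product has C1 bonded directly to N2, which now has three neighbours, C1, N7 and O5, and a formal positive charge; O4 is bonded to N7 alone and bears a formal negative charge. Both barriers count from the minimum at the reactant end of the path, at B3LYP-D3(BJ)/def2-SVP in the gas phase, with geometries and harmonic frequencies of that level; in this class one molecule passes through the saddle point. Zero-point energy is what a molecule's vibrations keep at absolute zero; a barrier takes in its change from starting point to saddle point. This step's barrier is 49.1 kcal/mol in electronic energy and 47.7 kcal/mol with zero-point energy: a correction of -1.4 kcal/mol. Four in five of 111 counted steps of the class show a correction from -2.2 kcal/mol to -1.4 kcal/mol, median -1.9 kcal/mol; this step's correction lies at the upper end of that range. On a further step of the class take 1.9 kcal/mol off the electronic barrier and keep a margin of 0.5 kcal/mol: that held in at least four of five counted steps. Here: 47.2 kcal/mol with the median correction, 47.7 kcal/mol by the calculation: 0.5 kcal/mol apart, inside the margin.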